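How far have the two new bonds of this step come at its transition state, and how high is the barrier to reach it?

The reaction as drawn is `Clc1ccc([N:4]=[N+:2]=[N-:8])cc1.CO/[CH:5]=[CH:1]/C=O>>CO[C@H:5]1[N:8]=[N:2][N:4](c2ccc(Cl)cc2)[C@@H:1]1C=O`.

The step drawn here, read from left to right, is a 1,3-dipolar cycloaddition of an azide to an alkene.

Partner A is `[N-:8]=[N+:2]=[N:4]c1ccc(Cl)cc1`, which bears N2, N4 and N8, and partner B is `CO/[CH:5]=[CH:1]/C=O`, which bears C1 and C5.

Start with the drawing. The nitrogen chain of partner A runs N4, N2, N8, and N4 carries the chlorine-bearing benzene ring. In partner B, C5 carries the methoxy group and C1 carries the carbonyl group. Two bonds form: N4-C1 and N8-C5. The product holds a five-membered ring. Between the two sides of the drawing, C1-C5 drops to a single bond, and N4-N2 drops to a single bond.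

How long are the new bonds at the saddle point, where the reacting atoms form a ring of five? The optimised structure has 2.08 Å for N4-C1 and 2.03 Å for N8-C5 at the transition state. The yardstick for these is an N4-C1 distance of 1.46 Å at the product end of the path and an N8-C5 distance of 1.49 Å.

How far has each bond come? Here the bond orders are of Wiberg's kind, in the IAO basis and the charges are IAO charges, at B3LYP-D3(BJ)/def2-SVP. The new pair shows N4-C1 with a bond order of 0.35 at the transition state and N8-C5 with a bond order of 0.42. Among the old bonds the calculation has N4-N2 with a bond order of 1.40, C1-C5 with a bond order of 1.34 and N8-N2 with a bond order of 2.01. On average the two forming bonds stand at 40% of their change in bond order, and the transition state is central. How many stages does the path pass through? The path has a single stage.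

Which partner gives electrons on the way there? Partner B has given up 0.08 e of charge at the transition state, and partner A has taken up 0.08 e of charge at the transition state. On the orbital side, the gap from the HOMO of partner A to the LUMO of partner B at B3LYP-D3(BJ)/def2-SVP, 5.1 eV, is smaller than the gap from the HOMO of partner B to the LUMO of partner A at B3LYP-D3(BJ)/def2-SVP, 5.4 eV.

Now the energies, and for these unless the sentence names something else, read every energy as electronic energy at ωB97M-V/def2-TZVP on geometries from B3LYP-D3(BJ)/def2-SVP in the gas phase and every barrier as measured from the complex of the two partners. What does it cost to bend each partner into shape? The electronic distortion energy of partner A at B3LYP-D3(BJ)/def2-SVP in the gas phase, 27.1 kcal/mol, is larger than that of partner B, 13.1 kcal/mol. And once the bent partners meet? Their contact comes to an electronic interaction energy of -21.9 kcal/mol between the two distorted partners at the transition state at B3LYP-D3(BJ)/def2-SVP in the gas phase.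

How high is the step, then? The calculation gives a barrier that comes to 27.9 kcal/mol above the complex of the two partners, in electronic energy at ωB97M-V/def2-TZVP//B3LYP-D3(BJ)/def2-SVP in the gas phase. Where does the step end? At its close stands a reaction energy that comes to -18.1 kcal/mol between the minima at the two ends of the path, in electronic energy at ωB97M-V/def2-TZVP//B3LYP-D3(BJ)/def2-SVP in the gas phase.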